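The reaction as drawn is `NC[CH:6]=[O:9].C[CH:5]([CH3:8])[CH3:4]>>C[CH:5]=[CH2:4].NC[CH:6]([OH:9])[CH3:8]`. Sorted by what happens to the bonds, this step stands with steps that start from two molecules, from a public data set, recomputed alike, in which likewise a carbon-carbon bond forms, a hydrogen-oxygen bond forms, a carbon-carbon bond breaks, a carbon-hydrogen bond breaks, a carbon-carbon single bond becomes a double bond and a carbon-oxygen double bond becomes a single bond. Membership goes by the changing bonds and by which of them share an atom, not by what else the molecules bear; the largest member has 10 non-hydrogen atoms. In aminoacetaldehyde, the carbonyl carbon C6 bears one hydrogen and an aminomethyl group, and O9 is the carbonyl oxygen. The partner is isobutane: its central carbon C5 bears one hydrogen and three methyl groups. Two of these take part, C8 and C4, and the third carries no label. H4 is one of the three hydrogens on C4. The methyl carbon C8 is transferred from C5 to the carbonyl carbon: C5-C8 breaks and C8-C6 forms. H4 is transferred from carbon to oxygen: C4-H4 breaks and H4-O9 forms. C6-O9 drops to a single bond, and C5-C4 rises to a double bond. At the saddle point, the reacting atoms C5, C8, C6, O9, H4 and C4 form a ring of six atoms. New in the products are the double bond of propene, where C5 bears a methyl group and a hydrogen and C4 is a methylene end, and the amino alcohol, where C6 now bears the methyl group C8 and O9 is a hydroxyl oxygen carrying the former H4. On geometries from B3LYP-D3(BJ)/def2-SVP throughout: electronic energies in the gas phase, with barriers from the separated molecules. This step's barrier is 97.1 kcal/mol at M06-2X/def2-TZVP and 98.2 kcal/mol at ωB97M-V/def2-TZVP: it moves by +1.1 kcal/mol. For that change the class's median is +1.4 kcal/mol over 48 steps computed alike; eight of ten lie between +0.3 kcal/mol and +2.6 kcal/mol; this step lies inside that span. Take the barrier at M06-2X/def2-TZVP of a next step computed alike and add the median of its class; the barrier at ωB97M-V/def2-TZVP should lie within 1.2 kcal/mol of that: in the class itself that held for eight of ten or more of the steps. On this step itself the barrier at M06-2X/def2-TZVP lies 1.1 kcal/mol from the one at ωB97M-V/def2-TZVP; the median added brings it to 98.5 kcal/mol, 0.3 kcal/mol away: within the allowance. This step is one of the 48 steps counted.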